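What happens when this azide meets this alkyne, and what barrier do I put on the step?

Start with the groups on the reacting atoms in `CC[N:8]=[N+:4]=[N-:5].C[C:9]#[C:1]c1ncco1>>CC[n:8]1[n:4][n:5][c:1](-c2ncco2)[c:9]1C`. The azide carries an ethyl group on N8, and its end nitrogen N5 carries no substituent; the central nitrogen N4 stands between them with the positive formal charge, and N5 holds the negative one. The alkyne carries a methyl group on C9 and an oxazole ring on C1, joined through the ring carbon that lies between the ring nitrogen and the ring oxygen. As drawn, from left to right, this step is a 1,3-dipolar cycloaddition of an azide to an alkyne. Each end of the azide chain meets one end of the triple bond: N8 forms a new bond to C9, and N5 forms a new bond to C1. These two new bonds close a triazole ring of N8, N4, N5, C1 and C9. C9-C1, the triple bond of the alkyne, and the azide links N8-N4 and N4-N5 become ring bonds in the product, where N8 bears the ethyl group, C9 the methyl group and C1 the oxazole ring.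

Barriers from the complex of the two partners, in electronic energy, in the gas phase, on geometries optimised at B3LYP-D3(BJ)/def2-SVP. This step's barrier reads 21.6 kcal/mol at B3LYP-D3(BJ)/def2-SVP and 24.2 kcal/mol at ωB97M-V/def2-TZVP, a move by +2.6 kcal/mol. The moves of 93 steps computed alike in its class have the median +3.9 kcal/mol; the middle eight tenths reach from +3.0 kcal/mol to +5.0 kcal/mol: this step lies under the lower end of that span. For a next step computed alike, put the ωB97M-V/def2-TZVP barrier at the B3LYP-D3(BJ)/def2-SVP barrier plus the class's median, allowance 1.1 kcal/mol: it held in eight of ten or more of these steps. By themselves this step's two barriers differ by 2.6 kcal/mol; after the median is added the sum, 25.5 kcal/mol, stands 1.3 kcal/mol away, outside the allowance. This step is itself among the 93 steps counted.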